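Question: which bonds change in the step `C=[C:3](O)[CH:9](O)[C:2](=O)[NH2:6]>>O=[C:2]=[CH:9]O.C=[C:3](O)[NH2:6]`, and where does its barrier stand among the barriers of steps of its kind?

In the reactant `C=[C:3](O)[CH:9](O)[C:2]([NH2:6])=O`, C2 is the carbonyl carbon of a primary amide group and carries N6 as its amino nitrogen. Its neighbour C9 bears a hydroxyl group and one hydrogen. On the other side of C9 stands C3, which bears a second hydroxyl group and a double bond to a terminal methylene carbon.

Sorted by what happens to the bonds, this step stands with steps that start from one molecule, from two public data sets, recomputed alike, in which likewise a carbon-nitrogen bond forms, a carbon-carbon bond breaks, a carbon-nitrogen bond breaks and a carbon-carbon single bond becomes a double bond. In the steps of one class the same bonds change and the same ones share an atom; the members have at most 10 non-hydrogen atoms.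

C3-N6 forms and C2-N6 breaks in the same step, which hands N6 from C2 to C3. C9-C3 breaks in that step too, and C9-C2 rises to a double bond. At the saddle point the reacting atoms C2, C9, C3 and N6 form a ring of four atoms. One product, `O=[C:2]=[CH:9]O`, is a hydroxyketene, with C2 doubly bound to both its oxygen and C9. The other product, `C=[C:3]([NH2:6])O`, is an amino enol, in which C3 now bears N6.

Electronic energies in the gas phase, barriers from the minimum at the reactant end of the path; both levels on geometries from B3LYP-D3(BJ)/def2-SVP. At M06-2X/def2-TZVP this step's barrier is 96.4 kcal/mol, at ωB97M-V/def2-TZVP 97.1 kcal/mol: a move by +0.7 kcal/mol. For that change the class's median is +0.1 kcal/mol over 419 steps computed alike; eight of ten lie between -1.2 kcal/mol and +1.2 kcal/mol; this step lies inside that span. A small median move, +0.1 kcal/mol: the allowance is what to mind; the barrier at ωB97M-V/def2-TZVP of a next step computed alike is estimated by its barrier at M06-2X/def2-TZVP with the class's median added, give or take 1.3 kcal/mol: eight of ten or more of the counted steps lay inside. With nothing added this step's barriers at M06-2X/def2-TZVP and at ωB97M-V/def2-TZVP lie 0.7 kcal/mol apart; the sum with the median, 96.5 kcal/mol, is 0.6 kcal/mol off, within the allowance. The 419 steps counted include this step.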